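In `O=C1CC/[N+:6](=[CH:8]/C2CC2)[N-:2]1.C[N:4]=[CH2:3]>>C[N:4]1[N:2]2C(=O)CC[N:6]2[C@H:8](C2CC2)[CH2:3]1`, two bonds have to be made: C8-C3 and N2-N4. No drawn bond breaks, while C8-N6 and C3-N4 each drop to a single bond. The five-membered ring of the left-hand molecule holds N2, N6, a carbonyl carbon and two methylene groups. N6 carries the formal positive charge and N2 the formal negative charge. C8, doubly bonded to N6, bears a hydrogen and the cyclopropyl group. In the imine, C3 is a methylene end and N4 bears the methyl group. The product has a second five-membered ring, made of N2, N4, C3, C8 and N6, and this ring shares N2 and N6 with the old one. As drawn, from left to right, this step is a 1,3-dipolar cycloaddition of an azomethine imine to an imine. This way round is one of two ways in which these two partners could add; calculation alone does not settle which way such partners take in an experiment.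

The saddle point of this step and the minima on both sides were optimised at B3LYP-D3(BJ)/def2-SVP in the gas phase, and the other levels are single points on those structures. The saddle point is endo: the methyl group on N4 points to the side of the dipole's middle atom, N6. How high is the barrier at each level? What reaction energy does each level give? How far does each barrier lie from the one at the level of the optimisation? For what comes next, here the level is B3LYP-D3(BJ)/def2-SVP in the gas phase, energies are told in electronic energy and a barrier is measured from the separated molecules, save where something else is named.

The step has a barrier that comes to 19.1 kcal/mol in electronic energy above the separated molecules at B3LYP-D3(BJ)/def2-SVP in the gas phase. Next comes a barrier that comes to 27.1 kcal/mol in electronic energy above the separated molecules at B3LYP/def2-SVP//B3LYP-D3(BJ)/def2-SVP in the gas phase. A further single point gives a barrier that comes to 26.6 kcal/mol in electronic energy above the separated molecules at B3LYP/6-31G(d)//B3LYP-D3(BJ)/def2-SVP in the gas phase. The remaining one gives a barrier that comes to 25.0 kcal/mol in electronic energy above the separated molecules at ωB97M-V/def2-TZVP//B3LYP-D3(BJ)/def2-SVP in the gas phase.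

Now the reaction energies, in the same order of levels. The step has a reaction energy that comes to -12.3 kcal/mol in electronic energy between the separate, relaxed molecules of the two sides at B3LYP-D3(BJ)/def2-SVP in the gas phase. Next comes a reaction energy that comes to -5.4 kcal/mol in electronic energy between the separate, relaxed molecules of the two sides at B3LYP/def2-SVP//B3LYP-D3(BJ)/def2-SVP in the gas phase. A further single point gives a reaction energy that comes to -2.9 kcal/mol in electronic energy between the separate, relaxed molecules of the two sides at B3LYP/6-31G(d)//B3LYP-D3(BJ)/def2-SVP in the gas phase. The remaining one gives a reaction energy that comes to -14.8 kcal/mol in electronic energy between the separate, relaxed molecules of the two sides at ωB97M-V/def2-TZVP//B3LYP-D3(BJ)/def2-SVP in the gas phase.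

Now the shifts of the barrier against the level of the optimisation. For the dispersion term, at B3LYP-D3(BJ)/def2-SVP, in electronic energy, the D3(BJ) dispersion term lowers the barrier, counted from the separated molecules, by 8.0 kcal/mol. Next, in electronic energy in the gas phase, the change from B3LYP-D3(BJ)/def2-SVP to B3LYP/6-31G(d)//B3LYP-D3(BJ)/def2-SVP raises the barrier, counted from the separated molecules, by 7.5 kcal/mol. Finally, in electronic energy in the gas phase, the change from B3LYP-D3(BJ)/def2-SVP to ωB97M-V/def2-TZVP//B3LYP-D3(BJ)/def2-SVP raises the barrier, counted from the separated molecules, by 5.9 kcal/mol.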